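`Fc1ccc([N:6]=[N+:8]=[N-:2])cc1.OC[C:7]#[CH:4]`

One change only: the group on C7. The hydroxymethyl member uses `C#CCO`, the ethoxy member `C#COCC`, and the azide `[N-]=[N+]=Nc1ccc(F)cc1` is common to both. Written out for the hydroxymethyl member, the reaction is `Fc1ccc([N:6]=[N+:8]=[N-:2])cc1.OC[C:7]#[CH:4]>>OC[c:7]1[n:2][n:8][n:6](-c2ccc(F)cc2)[cH:4]1`. Two bonds form, N6-C4 and N2-C7, and the product carries a ring of five atoms: C4, C7, N2, N8 and N6. The group that varies stands directly on C7, an atom that gains a bond in N2-C7. In the hydroxymethyl member a methylene carbon is attached to C7; in the ethoxy member an oxygen is. C4, the neighbour of C7, carries a hydrogen in both.

Open questions for myself: how far does the barrier move when the group on C7 is swapped? Does N2-C7, at the changed atom, look different at the transition state? Does N6-C4, one atom further off, look different too? And where does the step end in each case?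

Ground rules: the level is ωB97M-V/def2-TZVP//B3LYP-D3(BJ)/def2-SVP in the gas phase, the energies are given in electronic energy and a barrier is counted from the separated molecules, unless something else is named. In the calculation, going from the hydroxymethyl member to the ethoxy member raises the barrier in electronic energy above the separated molecules at ωB97M-V/def2-TZVP//B3LYP-D3(BJ)/def2-SVP in the gas phase by 4.0 kcal/mol, from 18.6 kcal/mol to 22.6 kcal/mol. For the bonds, by bond order is meant the Wiberg bond order in the IAO basis, at B3LYP-D3(BJ)/def2-SVP.

Now the transition states, starting at the changed atom with N2-C7. In the optimised structures, N2-C7 at the transition state of the ethoxy member, 2.27 Å, is longer than that bond at the transition state of the hydroxymethyl member, 2.17 Å. Then the bond on C4 and the evenness of the two new bonds: the two members are about the same in the N6-C4 distance, the mean share of their change in bond order that the two forming bonds have made and the synchronicity, all at the transition state. Now each member on its own, with its two new bonds side by side. N2-C7 at the transition state of the hydroxymethyl member, 2.17 Å, is shorter than N6-C4, 2.21 Å, and at the transition state of the hydroxymethyl member, N2-C7 and N6-C4 are about equally far along. Over in the ethoxy member, N2-C7 at the transition state of the ethoxy member, 2.27 Å, is longer than N6-C4, 2.20 Å, and N6-C4 and N2-C7 are about equally far along at the transition state of the ethoxy member. As for where along the path the saddle point sits, the transition state is early in both members.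

At the end of the step, with the ring closed, the reaction energy in electronic energy between the separate, relaxed molecules of the two sides at ωB97M-V/def2-TZVP//B3LYP-D3(BJ)/def2-SVP in the gas phase for the ethoxy member, -79.4 kcal/mol, is lower than that for the hydroxymethyl member, -73.6 kcal/mol. Back to the barriers once more, the barrier in electronic energy above the separated molecules at B3LYP-D3(BJ)/def2-SVP in the gas phase for the hydroxymethyl member, 12.0 kcal/mol, is lower than that for the ethoxy member, 15.6 kcal/mol.

And does the N2-C7 distance at the transition state go with the barrier here? In this pair the lower barrier in electronic energy above the separated molecules at ωB97M-V/def2-TZVP//B3LYP-D3(BJ)/def2-SVP in the gas phase goes with the shorter N2-C7 distance at the transition state.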